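Start with what sits around the reacting atoms in `FC(F)(F)[C:2](=[O:8])[O:9][CH2:6][CH:4]1CCCC1>>FC(F)(F)[C:2]([OH:8])=[O:9].C1CC[C:4](=[CH2:6])C1`. On the left you have one molecule, `[O:8]=[C:2]([O:9][CH2:6][CH:4]1CCCC1)C(F)(F)F`. C2 is a carbonyl carbon carrying a trifluoromethyl group, a double bond to O8 and a single bond to O9. O9 leads on to C6, a methylene carbon, and C6 is joined to C4. What does C4 bear? It is a member of a saturated five-membered carbon ring, it holds one hydrogen, H4, and its other two ring neighbours are methylene groups. The step drawn here, read from left to right, is an ester pyrolysis (syn elimination of an acid from a carboxylic or carbonic ester).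

Which atoms take part? Six of them: H4, C4, C6, O9, C2 and O8. Where does H4 go? It goes to the carbonyl oxygen: H4-O8 forms and H4-C4 breaks. At the other end of the ester oxygen, C6-O9 breaks, and the ring part comes away from the acid part. That makes one bond formed and two broken. What of the other bonds among these atoms? C4-C6 rises to a double bond, O9-C2 rises to a double bond, and C2-O8 drops to a single bond. At the saddle point the reacting atoms form a ring of six atoms.

What stands on the right? Two molecules. In the acid `[O:9]=[C:2]([OH:8])C(F)(F)F`, O8 now bears the former H4 and O9 is the carbonyl oxygen on C2. In the alkene `[CH2:6]=[C:4]1CCCC1`, the ring carbon C4 bears no hydrogen and carries C6 as a terminal methylene end.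

Counted from the reactant at its lowest located minimum: electronic energies, gas phase, geometries from B3LYP-D3(BJ)/def2-SVP throughout. This step's barrier is 47.3 kcal/mol at B3LYP/def2-SVP and 46.2 kcal/mol at B3LYP-D3(BJ)/def2-SVP: it moves by -1.1 kcal/mol. For that change the class's median is -0.2 kcal/mol over 151 steps computed alike; eight of ten lie between -1.1 kcal/mol and +0.7 kcal/mol; this step lies at the lower edge of that span. The class's median move, -0.2 kcal/mol, is small: what counts on a next step of this class computed alike is the allowance: the barrier at B3LYP/def2-SVP with the median added came within 0.9 kcal/mol of the barrier at B3LYP-D3(BJ)/def2-SVP in eight of ten or more of these steps. For this step too the sum came within the allowance: 47.1 kcal/mol, 0.9 kcal/mol from its barrier at B3LYP-D3(BJ)/def2-SVP; taken as it is, the barrier at B3LYP/def2-SVP misses that at B3LYP-D3(BJ)/def2-SVP by 1.1 kcal/mol; this step is one of the 151 steps counted.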